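Start with what you can read off this drawing: `C[C:3](=[O:2])/[CH:4]=[C:5](/c1cccc(C#N)c1)[CH3:8]>>C/[C:3]([OH:2])=[CH:4]/[C:5](c1cccc(C#N)c1)=[CH2:8]`. What sits on the reacting atoms? In the reactant, C3 carries the carbonyl oxygen O2 and a methyl group. C4 carries one hydrogen. C5 carries a phenyl ring, with a cyano group meta to the ring's link to C5, and also the methyl carbon C8, one of whose hydrogens is H8. The step drawn here, read from left to right, is a [1,5] sigmatropic shift of hydrogen from a methyl group, cis to the carbonyl group, to the oxygen of an enone or enal, giving a dienol. What connects the two ends of this shift? The chain O2, C3, C4, C5, C8 does, with C8 and O2 at its termini. Now, which bonds change? The H8-C8 bond breaks and the H8-O2 bond forms. Along the chain, C3-O2 drops to a single bond, C4-C3 rises to a double bond, C5-C4 drops to a single bond, and C8-C5 rises to a double bond. And what is new in the product? O2 is now a hydroxyl oxygen on C3, and C8 is a methylene end bearing two hydrogens. Electronic energies in the gas phase, barriers from the reactant at its lowest located minimum; both levels on geometries from B3LYP-D3(BJ)/def2-SVP. At B3LYP-D3(BJ)/def2-SVP this step's barrier is 26.1 kcal/mol, at ωB97M-V/def2-TZVP 28.7 kcal/mol: a move by +2.6 kcal/mol. In its class the 225 steps computed alike have a median move of +2.9 kcal/mol; eight of ten of those steps lie between +2.1 kcal/mol and +3.7 kcal/mol: this step lies inside that span. The class's median added to the barrier at B3LYP-D3(BJ)/def2-SVP estimates the barrier at ωB97M-V/def2-TZVP for a next step computed alike, 0.8 kcal/mol being the allowance: the sum lay that near in eight of ten or more of the steps counted. Before anything is added, this step's two barriers stand 2.6 kcal/mol apart; the sum with the median, 29.0 kcal/mol, is 0.3 kcal/mol off, within the allowance. This step is one of the 225 steps counted.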